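`CO[B:4](OC)[C@@H:8]1[CH:1]=[CH:9][CH:7]=[C:6]1C#N`

Which groups sit at the reacting atoms? The reactant is a ring of five carbons with one saturated member, C8, which bears a hydrogen and the boron atom B4. B4 carries two methoxy groups. The ring neighbour of C8 on one side, C6, bears the cyano group and stands in the double bond to C7; the other ring double bond joins C9 and C1, with C1 attached to C8.

The reaction as drawn is `CO[B:4](OC)[C@@H:8]1[CH:1]=[CH:9][CH:7]=[C:6]1C#N>>CO[B:4](OC)[C:6]1(C#N)[CH:8]=[CH:1][CH:9]=[CH:7]1`. As drawn, from left to right, this step is a [1,5]-sigmatropic shift of a boryl group around a cyclopentadiene ring.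

Which bonds change? B4-C8 breaks and B4-C6 forms. Around the ring, C6-C7 drops to a single bond and C9-C1 drops to a single bond, and C8-C1 rises to a double bond and C7-C9 rises to a double bond.

What is new in the product? C6 is now its saturated ring carbon, with boron and the cyano group on one atom.

Counted from the reactant at its lowest located minimum: electronic energies, gas phase, geometries from B3LYP-D3(BJ)/def2-SVP throughout. -0.5 kcal/mol: by so much this step's barrier moves from B3LYP/def2-SVP, 19.4 kcal/mol, to B3LYP-D3(BJ)/def2-SVP, 18.9 kcal/mol. Over 92 steps of the class, computed alike, that change has a median of +0.1 kcal/mol; its middle eight tenths run from -0.9 kcal/mol to +0.8 kcal/mol: this step lies inside that span. Little comes from the class's median move, +0.1 kcal/mol, so look to the allowance; on a next step computed alike the B3LYP/def2-SVP barrier and the class's median together estimate the barrier that B3LYP-D3(BJ)/def2-SVP would give, allowance 1.0 kcal/mol: it held in eight of ten or more of these steps. With nothing added this step's barriers at B3LYP/def2-SVP and at B3LYP-D3(BJ)/def2-SVP lie 0.5 kcal/mol apart; once the median is added the distance is 0.6 kcal/mol (the sum: 19.5 kcal/mol): within the allowance; on this step the median added makes the miss larger, not smaller. This step belongs to the 92 steps counted.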